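Take the bonds that have to be made and broken, atom by atom, from the labels in `O=[S@:7]1[CH2:2][CH:9]=[CH:1][C@@H:8](c2ccc(Br)cc2)[O:3]1>>O=[S:7]=[O:3].Brc1ccc(/[CH:8]=[CH:1]\[CH:9]=[CH2:2])cc1`. The step drawn here, read from left to right, is a retro-hetero-Diels-Alder loss of sulfur dioxide from a sultine to a diene.

What are you looking at on the left? A single molecule, `O=[S@:7]1[CH2:2][CH:9]=[CH:1][C@@H:8](c2ccc(Br)cc2)[O:3]1`: a ring of six atoms, running S7, C2, C9, C1, C8, O3 and back to S7. S7 carries an exocyclic oxygen beside O3 and C2, and it is a stereocentre as drawn. C2 is a methylene carbon between S7 and C9, with two hydrogens and no substituent. C9 and C1 are the two alkene carbons, each with one hydrogen. C8 is the second stereocentre: it bears one hydrogen, O3 and a phenyl ring with bromine para to the point of attachment. The aryl ring is attached at a reacting atom, and its bromine is on none of the reacting atoms.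

Which bonds go? Two break: C2-S7 and C8-O3. No bond forms between atoms that were apart. What do you get on the right? The ring opens into two molecules. `O=[S:7]=[O:3]` is sulfur dioxide: O3-S7 rises to a double bond, and S7 now bears two oxygens and no carbon. `[CH2:2]=[CH:9]/[CH:1]=[CH:8]\c1ccc(Br)cc1` is the diene: C2-C9 and C1-C8 each rise to a double bond, C9-C1 drops to a single bond, C2 ends as a terminal methylene, and C8 bears the aryl ring and one hydrogen, with the aryl ring drawn cis to C9 across C1-C8.

And at the saddle point? In the calculation the reacting atoms form a ring of six atoms there, exo in shape.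

Counted from the reactant at its lowest located minimum: electronic energies, gas phase, geometries from B3LYP-D3(BJ)/def2-SVP throughout. -2.0 kcal/mol: by so much this step's barrier moves from B3LYP/def2-SVP, 22.9 kcal/mol, to B3LYP-D3(BJ)/def2-SVP, 20.9 kcal/mol. Over 82 steps of the class, computed alike, that change has a median of -0.5 kcal/mol; its middle eight tenths run from -2.0 kcal/mol to +0.2 kcal/mol: this step lies at the lower edge of that span. The class's median move, -0.5 kcal/mol, is small: what counts on a next step of this class computed alike is the allowance: the barrier at B3LYP/def2-SVP with the median added came within 1.5 kcal/mol of the barrier at B3LYP-D3(BJ)/def2-SVP in eight of ten or more of these steps. On this step itself 22.9 kcal/mol with the median added gives 22.4 kcal/mol, 1.5 kcal/mol from the 20.9 kcal/mol at B3LYP-D3(BJ)/def2-SVP: within that allowance; taken as it is, the barrier at B3LYP/def2-SVP misses that at B3LYP-D3(BJ)/def2-SVP by 2.0 kcal/mol; this step is one of the 82 steps counted.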